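What sits on the reacting atoms? In the azide `C=CC[N:7]=[N+:2]=[N-:6]` an allyl group hangs on N7, N2 is the central nitrogen and N6 is the free end. In the alkene `NC(=O)[CH:4]=[CH2:3]` the amide group stands on C4, and C3 is a bare methylene end.

Which bonds must change? N7-C3 forms and N6-C4 forms, so a five-membered ring is drawn in `C=CC[N:7]1[N:2]=[N:6][C@@H:4](C(N)=O)[CH2:3]1`. C3-C4 drops to a single bond, and so does N7-N2. The amide-bearing carbon ends up next to the nitrogen-nitrogen double bond.

How high would the climb be, judged from the structures alone? The forecaster reasoned that the conjugating amide group should ease the addition compared with a plain alkene. It thought that azides are sluggish partners among such dipoles, so that the climb should remain clearly felt. For the energy of reaction, the forecaster argued that two pi bonds would be traded for two sigma bonds in an easily closed ring. It reasoned that the lost conjugation of alkene and amide would take back a part of that release.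

From where, and in what kind of energy, is the height counted? Throughout, barriers are counted from the separated molecules; unless something else is named they are given in electronic energy, in the gas phase, at ωB97M-V/def2-TZVP//B3LYP-D3(BJ)/def2-SVP. The saddle point, with its ring of five reacting atoms and with the amide carbonyl group s-cis to the reacting C3-C4 double bond, stands at a 13.8 kcal/mol barrier in electronic energy above the separated molecules at ωB97M-V/def2-TZVP//B3LYP-D3(BJ)/def2-SVP in the gas phase. On this height, the blind forecast of 18.0 kcal/mol for the barrier in electronic energy above the separated molecules at ωB97M-V/def2-TZVP//B3LYP-D3(BJ)/def2-SVP in the gas phase lies 4.2 kcal/mol over the calculated value.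

What of the other side of the step? The blind forecast of -28.0 kcal/mol for the reaction energy in electronic energy between the separate, relaxed molecules of the two sides at ωB97M-V/def2-TZVP//B3LYP-D3(BJ)/def2-SVP in the gas phase lies 5.4 kcal/mol over the calculated value.

What does the same saddle point cost in other kinds of energy? As the nearest correction, going from electronic energy to electronic energy with zero-point energy at B3LYP-D3(BJ)/def2-SVP in the gas phase raises the barrier, counted from the separated molecules, by 1.5 kcal/mol. Next, going from electronic energy to enthalpy at B3LYP-D3(BJ)/def2-SVP in the gas phase moves the barrier, counted from the separated molecules, by 0.7 kcal/mol, which counts as about the same. With the thermal terms complete, the calculation arrives at a 28.9 kcal/mol barrier in free energy (harmonic, 1 atm) above the separated molecules at ωB97M-V/def2-TZVP//B3LYP-D3(BJ)/def2-SVP in the gas phase.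

Does the handling of the low modes matter? With that treatment the result is a 29.1 kcal/mol barrier in free energy (low modes after Grimme, 1 atm) above the separated molecules at ωB97M-V/def2-TZVP//B3LYP-D3(BJ)/def2-SVP in the gas phase.

Which standard state is meant? For a dissolved species a free energy is conventionally referred to a concentration of one mole per litre and not to a gas at atmospheric pressure. In that convention, going from electronic energy to free energy (harmonic, 1 M) at B3LYP-D3(BJ)/def2-SVP in the gas phase raises the barrier, counted from the separated molecules, by 13.2 kcal/mol.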